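`N#CC[C:7]1=[CH:8][CH:5]=[CH:9][C@H:4]1[SiH3:2]>>N#CC[C:7]1([SiH3:2])[CH:8]=[CH:5][CH:9]=[CH:4]1`

`CO[C:7]1=[CH:8][CH:5]=[CH:9][C@@H:4]1[SiH3:2]>>CO[C:7]1([SiH3:2])[CH:8]=[CH:5][CH:9]=[CH:4]1`

The two reactions shown share their class: either one, taken from left to right as drawn, is a [1,5]-sigmatropic shift of a silyl group around a cyclopentadiene ring.

The cyanomethyl member and the methoxy member share one five-membered carbon ring, C7, C8, C5, C9 and C4, with a silyl group attached through Si2. On the left-hand side of each reaction stands a cyclopentadiene with double bonds C7-C8 and C5-C9, in which the silyl group is bonded to C4, a ring carbon that also carries hydrogen. On the right-hand side stands the isomeric cyclopentadiene in which C7 carries the silyl group and C4 carries hydrogen alone. The Si2-C7 bond is new on the right-hand side, and the Si2-C4 bond is lost. C4-C9 and C8-C5 rise to double bonds; C7-C8 and C5-C9 drop to single bonds. The one group changed is the substituent on C7: the cyanomethyl member carries a cyanomethyl group, bound through its methylene carbon, and the methoxy member a methoxy group, bound through oxygen. On both sides it stands on C7, an atom whose bonds change: on the left-hand side C7 is a doubly bonded ring carbon next to C4, and on the right-hand side C7 bears Si2 as well.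

Right-hand side less left-hand side, taken between the reactant and the product, each at its lowest located minimum: that is either member's reaction energy; which member has the lower, that is the more negative, reaction energy is said only for differences above 1.0 kcal/mol; the four reaction energies are electronic energies, computed for the gas phase; the four numbers rest on the structures optimised at B3LYP-D3(BJ)/def2-SVP. At B3LYP-D3(BJ)/def2-SVP the reaction energy of the cyanomethyl member is 3.5 kcal/mol and that of the methoxy member 14.8 kcal/mol; the two differ by 11.3 kcal/mol, with the cyanomethyl member the lower. Taken at ωB97M-V/def2-TZVP, the reaction energy is 3.1 kcal/mol in the cyanomethyl member's case and 14.1 kcal/mol in the methoxy member's; the difference comes to 11.0 kcal/mol, and the lower value belongs to the cyanomethyl member. Run the methoxy member's reaction forwards and the cyanomethyl member's backwards, on paper: the energy of that exchange is the methoxy member's reaction energy less the cyanomethyl member's. The cyanomethyl member's reaction energy shifts by -0.4 kcal/mol between B3LYP-D3(BJ)/def2-SVP and ωB97M-V/def2-TZVP; the methoxy member's shifts by -0.7 kcal/mol; the difference was +11.3 kcal/mol and becomes +11.0 kcal/mol: a change of 0.3 kcal/mol. The count for this class covers 132 pairs built from 107 reactions: the median shift of a reaction energy is 0.9 kcal/mol in size, the median change of a difference 0.9 kcal/mol; eight in ten differences change by 1.6 kcal/mol or less; a lower member is named at B3LYP-D3(BJ)/def2-SVP in 112 pairs; at ωB97M-V/def2-TZVP that member stays lower in 106, gives way in none, and the call is too close in 6; this pair was itself counted. If a further pair from the class is to be judged, no correction is applied: the difference at B3LYP-D3(BJ)/def2-SVP is taken over at ωB97M-V/def2-TZVP, and eight times out of ten that misses by 1.6 kcal/mol or less; of the 112 ranked pairs the ranking survives in 106; for a single reaction energy the median shift, 0.9 kcal/mol, is not above the 0.9 kcal/mol by which a difference changes; the 1.6 kcal/mol reflects how the differences scatter, not how accurate either level is. In this pair the difference changes by 0.3 kcal/mol, within the rule's 1.6 kcal/mol; the cyanomethyl member stays the lower member, at B3LYP-D3(BJ)/def2-SVP and at ωB97M-V/def2-TZVP.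

How often such an estimate holds was counted on some computed cases of the class; for further cases it may hold less often.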